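Phenyl member: `c1ccc([C:9]#[N+:1][CH2-:2])cc1.Fc1c(F)c(F)c([C:6]#[CH:7])c(F)c1F>>Fc1c(F)c(F)c([C:6]2=[CH:7][C:9](c3ccccc3)=[N:1][CH2:2]2)c(F)c1F`

Hydrogen member: `[CH:9]#[N+:1][CH2-:2].Fc1c(F)c(F)c([C:6]#[CH:7])c(F)c1F>>Fc1c(F)c(F)c([C:6]2=[CH:7][CH:9]=[N:1][CH2:2]2)c(F)c1F`

Taken from left to right as drawn, the one reaction is a 1,3-dipolar cycloaddition of a nitrile ylide to an alkyne and so is the other.

The phenyl member carries a phenyl ring on C9 of the nitrile ylide, and the hydrogen member carries a hydrogen atom on that carbon; that is the one change between the two drawings. On the left-hand side of each reaction stand two molecules. One is the ylide, a chain of three atoms, C9, N1 and C2, with C9 triple-bonded to N1, a positive charge on N1 and a negative charge on the methylene end C2. The other is the alkyne, the same molecule in both members, with a pentafluorophenyl ring on C6 and a hydrogen atom on C7. On the right-hand side stands one neutral molecule, built on a five-membered ring of C2, N1, C9, C7 and C6. It has two bonds that the left-hand side lacks, C9-C7 and C2-C6, the same pair in both members. No bond is gone completely. C7-C6 drops from a triple to a double bond, the carbon-nitrogen triple bond of the ylide appears in the ring as a double bond, and the formal charges are gone. The changed group sits directly on C9, one of the atoms that takes a new bond. It stands on the end of the ylide chain at the left and on the ring carbon between N1 and C7 at the right.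

The same structures, those optimised at B3LYP-D3(BJ)/def2-SVP, are used at both levels; lower means more negative or less positive, and a lower member is named only where the two differ by more than 1.0 kcal/mol; neither the kind of energy nor the medium changes: each number is an electronic reaction energy in the gas phase; both reaction energies are defined alike: the difference between the separate, relaxed molecules of the two sides, with the left-hand side subtracted.

The phenyl member's reaction energy at B3LYP-D3(BJ)/def2-SVP amounts to -96.6 kcal/mol, the hydrogen member's to -95.5 kcal/mol; the phenyl member's reaction energy is the lower of the two, by 1.1 kcal/mol.

For the reaction energy at ωB97M-V/def2-TZVP the calculation returns -98.5 kcal/mol for the phenyl member and -97.2 kcal/mol for the hydrogen member; the difference comes to 1.3 kcal/mol, and the lower value belongs to the phenyl member.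

The difference, the hydrogen member's reaction energy less the phenyl member's, is what a formal exchange would cost or give: the hydrogen member's reaction forwards together with the phenyl member's backwards.

On going from B3LYP-D3(BJ)/def2-SVP to ωB97M-V/def2-TZVP the reaction energy of the phenyl member shifts by -1.9 kcal/mol, the one of the hydrogen member by -1.7 kcal/mol; the difference reads +1.1 kcal/mol at B3LYP-D3(BJ)/def2-SVP and +1.3 kcal/mol at ωB97M-V/def2-TZVP and so changes by 0.2 kcal/mol.

The count for this class covers 175 pairs built from 187 reactions: the median shift of a reaction energy is 2.7 kcal/mol in size, the median change of a difference 0.3 kcal/mol; eight in ten differences change by 0.8 kcal/mol or less; a lower member is named at B3LYP-D3(BJ)/def2-SVP in 99 pairs; at ωB97M-V/def2-TZVP that member stays lower in 86, gives way in none, and the call is too close in 13; this pair is part of that count.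

If the pair is a new one of this class, the difference at B3LYP-D3(BJ)/def2-SVP serves as the estimate at ωB97M-V/def2-TZVP, to within 0.8 kcal/mol eight times out of ten; of the 99 ranked pairs the ranking survives in 86; the 0.3 kcal/mol of a difference compares with 2.7 kcal/mol for a reaction energy on its own: at least double; whether either level is right in itself, these counts do not say.

The rule, applied to this pair, misses by 0.2 kcal/mol, within the 0.8 kcal/mol allowed; and the phenyl member keeps the lower reaction energy from B3LYP-D3(BJ)/def2-SVP to ωB97M-V/def2-TZVP.

How often such an estimate holds was counted on some computed cases of the class; for further cases it may hold less often.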